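How do I read this step from its structures, and how high is its barrier?

Start with what sits on the reacting atoms in the drawing: `CC[S:4]([CH2:8][CH3:3])=[N:1]C(=O)c1ccc(Cl)cc1>>[CH2:3]=[CH2:8].CC[S:4][NH:1]C(=O)c1ccc(Cl)cc1`. The step drawn here, read from left to right, is a syn elimination of a sulfilimine over five centres, the nitrogen taking the beta hydrogen, giving an alkene and a sulfenamide.

On the left stands one molecule, and at its centre is the sulfur S4. Three groups are drawn on S4: an unlabelled ethyl group, a second ethyl group whose carbons carry the labels C8 and C3, and the nitrogen N1, joined to S4 by a double bond. C8 is the methylene carbon bonded to S4, with two hydrogens of its own. C3 is the methyl carbon next to it, with three hydrogens, and one of these is named H3. N1 bears one substituent besides sulfur, an acyl group: its carbonyl carbon is bonded directly to N1 and to a benzene ring, and that ring has a chlorine at the position opposite the carbonyl carbon. N1 carries no hydrogen in the reactant.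

Now the bonds. H3 is the atom that changes partner: H3-C3 breaks and H3-N1 forms. C8-S4 breaks as well, which cuts the labelled ethyl group off the sulfur. C3-C8 rises to a double bond, and that pair of carbons is the ethene, `[CH2:3]=[CH2:8]`. The second product, `CC[S:4][NH:1]C(=O)c1ccc(Cl)cc1`, is new at two atoms: N1 now bears the former H3, and S4 now has two neighbours, with a single bond to N1 as drawn.

Harmonic frequencies, geometries and energies all come from B3LYP-D3(BJ)/def2-SVP; an ideal gas, 1 atm, 298.15 K; both barriers are heights above the reactant at its lowest located minimum; throughout this class one molecule passes through the saddle point. Zero-point energy, thermal enthalpy and entropy all change on the way up; the first two changes, and minus the temperature times the third, make the electronic barrier a free energy of activation. A barrier of 22.1 kcal/mol in free energy stands beside this step's electronic barrier of 26.2 kcal/mol: the correction is -4.1 kcal/mol. Four in five corrections among 95 counted steps of this class fall between -4.2 kcal/mol and -3.1 kcal/mol; the median is -3.6 kcal/mol; the step told here lies inside that range. On a further step of the class take 3.6 kcal/mol off the electronic barrier and keep a margin of 0.6 kcal/mol: that held in at least four of five counted steps. Checked on this step itself: 22.6 kcal/mol from the rule, 22.1 kcal/mol from the calculation, a distance of 0.5 kcal/mol, inside the margin. B3LYP-D3(BJ)/def2-SVP puts this step's electronic barrier too low: on the same geometries ωB97M-V/def2-TZVP gives 36.4 kcal/mol.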